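A student asks: when this dipole meets propene, how many ways can the two join, and how high is the barrier on each way?

Start with the two molecules as drawn. In the dipole `C/[N+:9]([CH2-:7])=[CH:5]/c1ccc(F)cc1`, N9 carries a methyl group and stands between two carbons. C5 bears the fluorophenyl group and is joined to N9 by the double bond, and C7 is a methylene end with the formal negative charge. N9 has the formal positive charge. In the alkene `C[CH:1]=[CH2:3]`, C1 carries the methyl group and C3 is the methylene end of the double bond. One carbon of the dipole and one carbon of the alkene therefore carry a substituent.

Now the fork. Two bonds form in every path, and there are two ways to pair the ends. In one pairing C5-C1 and C7-C3 form, and the substituted carbons end up bonded to one another: `C/[N+:9]([CH2-:7])=[CH:5]/c1ccc(F)cc1.C[CH:1]=[CH2:3]>>C[N:9]1[CH2:7][CH2:3][C@@H:1](C)[C@@H:5]1c1ccc(F)cc1`. In the other pairing C5-C3 and C7-C1 form, and the substituted carbons stay apart: `C/[N+:9]([CH2-:7])=[CH:5]/c1ccc(F)cc1.C[CH:1]=[CH2:3]>>C[N:9]1[CH2:7][C@H:1](C)[CH2:3][C@@H:5]1c1ccc(F)cc1`. Either way, C5-N9 drops to a single bond, and C1-C3 drops to a single bond as well. Each product is a ring of five atoms holding N9, C5, C7, C1 and C3.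

Each pairing also comes in two forms, endo and exo, with the methyl group of the alkene as the reference group. That makes four paths, each with its own drawn product: `C[C@@H]1CCN(C)[C@H]1c1ccc(F)cc1` and `C[C@@H]1CCN(C)[C@@H]1c1ccc(F)cc1` from the bonded pairing, `C[C@@H]1C[C@H](c2ccc(F)cc2)N(C)C1` and `C[C@H]1C[C@H](c2ccc(F)cc2)N(C)C1` from the other. Two questions stay open. How high is each barrier, and what do the four transition states look like?

Two conventions come next. Throughout, by bond order is meant the Wiberg bond order in the IAO basis, by charge the IAO charge, at B3LYP-D3(BJ)/def2-SVP. For the energies, unless something else is named, an energy here is an electronic energy at ωB97M-V/def2-TZVP on geometries from B3LYP-D3(BJ)/def2-SVP in the gas phase and a barrier is counted from the separated molecules.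

Follow the endo path with the substituted carbons bonded. The optimised structure has lengths of 2.48 Å for C5-C1 and 2.36 Å for C7-C3 at the transition state of the endo substituted carbons bonded path. This path has a barrier on the endo substituted carbons bonded path of 3.1 kcal/mol in electronic energy above the separated molecules at ωB97M-V/def2-TZVP//B3LYP-D3(BJ)/def2-SVP in the gas phase.

Turn to the exo path with the substituted carbons apart. Here the calculation has lengths of 2.47 Å for C5-C3 and 2.38 Å for C7-C1 at the transition state of the exo substituted carbons apart path. This path shows a barrier on the exo substituted carbons apart path of 2.1 kcal/mol in electronic energy above the separated molecules at ωB97M-V/def2-TZVP//B3LYP-D3(BJ)/def2-SVP in the gas phase.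

The endo path with the substituted carbons apart comes next, with lengths of 2.48 Å for C5-C3 and 2.35 Å for C7-C1 at the transition state of the endo substituted carbons apart path. It comes to a barrier on the endo substituted carbons apart path of 3.2 kcal/mol in electronic energy above the separated molecules at ωB97M-V/def2-TZVP//B3LYP-D3(BJ)/def2-SVP in the gas phase.

That leaves the exo path with the substituted carbons bonded, where the optimised structure has lengths of 2.63 Å for C5-C1 and 2.28 Å for C7-C3 at the transition state of the exo substituted carbons bonded path. Its energy at that point gives a barrier on the exo substituted carbons bonded path of 2.7 kcal/mol in electronic energy above the separated molecules at ωB97M-V/def2-TZVP//B3LYP-D3(BJ)/def2-SVP in the gas phase.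

Now set the four side by side. The barrier in electronic energy above the separated molecules at ωB97M-V/def2-TZVP//B3LYP-D3(BJ)/def2-SVP in the gas phase of the exo substituted carbons apart path and that of the exo substituted carbons bonded path lie 0.6 kcal/mol apart, which counts as about the same. The exo substituted carbons apart path and the exo substituted carbons bonded path lie too close to name a winner. The whole series spans a range of 1.1 kcal/mol between the lowest and the highest value of the barrier in electronic energy above the separated molecules at ωB97M-V/def2-TZVP//B3LYP-D3(BJ)/def2-SVP in the gas phase in the series. Within the pairing that keeps the substituted carbons apart, from the exo substituted carbons apart path to the endo substituted carbons apart path the barrier in electronic energy above the separated molecules at ωB97M-V/def2-TZVP//B3LYP-D3(BJ)/def2-SVP in the gas phase goes up by 1.1 kcal/mol, from 2.1 kcal/mol to 3.2 kcal/mol. Across the two pairings, the barrier in electronic energy above the separated molecules at ωB97M-V/def2-TZVP//B3LYP-D3(BJ)/def2-SVP in the gas phase of the exo substituted carbons apart path lies 1.1 kcal/mol below that of the endo substituted carbons bonded path. Within the bonded pairing, the barrier in electronic energy above the separated molecules at ωB97M-V/def2-TZVP//B3LYP-D3(BJ)/def2-SVP in the gas phase on the endo substituted carbons bonded path, 3.1 kcal/mol, and that on the exo substituted carbons bonded path, 2.7 kcal/mol, are about the same.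

What can be said of the transition states themselves? The transition state is early in all four paths. How do the two new bonds compare on each path? C5-C1 at the transition state of the endo substituted carbons bonded path, 2.48 Å, is longer than C7-C3, 2.36 Å. C5-C1 at the transition state of the exo substituted carbons bonded path, 2.63 Å, is longer than C7-C3, 2.28 Å. On the paths with the substituted carbons apart, C7-C1 at the transition state of the exo substituted carbons apart path, 2.38 Å, is shorter than C5-C3, 2.47 Å, and C7-C1 and C5-C3 are about equally far along at the transition state of the exo substituted carbons apart path. Likewise, C5-C3 at the transition state of the endo substituted carbons apart path, 2.48 Å, is longer than C7-C1, 2.35 Å, and C7-C1 and C5-C3 are about equally far along at the transition state of the endo substituted carbons apart path.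

Last, the products. The endo path with the substituted carbons bonded ends with a reaction energy of -72.9 kcal/mol in electronic energy between the separate, relaxed molecules of the two sides at ωB97M-V/def2-TZVP//B3LYP-D3(BJ)/def2-SVP in the gas phase on the endo substituted carbons bonded path. Its exo counterpart ends with a reaction energy of -71.2 kcal/mol in electronic energy between the separate, relaxed molecules of the two sides at ωB97M-V/def2-TZVP//B3LYP-D3(BJ)/def2-SVP in the gas phase on the exo substituted carbons bonded path. For the other pairing, the exo form has a reaction energy of -72.2 kcal/mol in electronic energy between the separate, relaxed molecules of the two sides at ωB97M-V/def2-TZVP//B3LYP-D3(BJ)/def2-SVP in the gas phase on the exo substituted carbons apart path. The endo form has a reaction energy of -72.1 kcal/mol in electronic energy between the separate, relaxed molecules of the two sides at ωB97M-V/def2-TZVP//B3LYP-D3(BJ)/def2-SVP in the gas phase on the endo substituted carbons apart path.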